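The bonds to be made in `COC(=O)[C:7]#[N+:8][N-:2]C.FC(F)(F)[C:9]#[CH:6]>>COC(=O)[c:7]1[n:8][n:2](C)[cH:6][c:9]1C(F)(F)F` are C7-C9 and N2-C6, and no bond has to be broken outright. The step drawn here, read from left to right, is a 1,3-dipolar cycloaddition of a nitrile imine to an alkyne. The nitrile imine `COC(=O)[C:7]#[N+:8][N-:2]C` offers a chain of three reacting atoms, C7, N8 and N2. C7 carries a methyl ester group through its carbonyl carbon and is joined by a triple bond to N8, which bears the formal positive charge. N8 is joined by a single bond to N2, which bears the formal negative charge and a methyl group. The alkyne `FC(F)(F)[C:9]#[CH:6]` brings two reacting atoms, C9 and C6, joined by a triple bond. C9 carries a trifluoromethyl group and C6 carries one hydrogen, so the alkyne is terminal. The two ends of the chain are C7 and N2, and the two carbons of the alkyne are paired with them as drawn: the ester-bearing C7 takes the trifluoromethyl-bearing C9 in the new bond C7-C9, and the methyl-bearing N2 takes the hydrogen-bearing C6 in the new bond N2-C6. Two drawn bond orders change as well: C7-N8 drops to a double bond, and C9-C6 drops to a double bond. At the saddle point the reacting atoms form a ring of five atoms. The product `COC(=O)[c:7]1[n:8][n:2](C)[cH:6][c:9]1C(F)(F)F` is a five-membered ring with no formal charges, in which C7 bears the ester group, N2 the methyl group, C9 the trifluoromethyl group and C6 its hydrogen. Electronic energies in the gas phase, barriers from the complex of the two partners; both levels on geometries from B3LYP-D3(BJ)/def2-SVP. The two molecules first bind to a complex that lies 8.4 kcal/mol below them at B3LYP-D3(BJ)/def2-SVP; from the separated molecules the saddle point stands at 0.7 kcal/mol: the barriers here count from the complex, where the climb starts. The depth of the complex is no sharp number here: in a double-zeta basis close partners borrow each other's basis functions, and that lowers both the complex and the transition state by a few kcal/mol against the separated molecules. At B3LYP-D3(BJ)/def2-SVP this step's barrier is 9.1 kcal/mol, at B3LYP-D3(BJ)/def2-TZVP 9.8 kcal/mol: a move by +0.7 kcal/mol. Its class, 153 steps computed alike, has a median of +0.8 kcal/mol for that change, with eight of ten from 0.0 kcal/mol to +1.3 kcal/mol: this step lies inside that span. What to allow for on a next step of this class computed alike: 0.8 kcal/mol around the barrier at B3LYP-D3(BJ)/def2-SVP with the class's median added, as in eight of ten or more of these steps. This step's own sum, 9.9 kcal/mol, misses its barrier at B3LYP-D3(BJ)/def2-TZVP by 0.1 kcal/mol: within the allowance; taken as it is, the barrier at B3LYP-D3(BJ)/def2-SVP misses that at B3LYP-D3(BJ)/def2-TZVP by 0.7 kcal/mol; this step is one of the 153 steps counted.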